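`c1ccc([N+:7](=[CH2:1])[O-:2])cc1.CO[CH:8]=[CH2:6]>>CO[C@H:8]1[O:2][N:7](c2ccccc2)[CH2:1][CH2:6]1`

`CC[N+:7](=[CH2:1])[O-:2].CO[CH:8]=[CH2:6]>>CC[N:7]1[CH2:1][CH2:6][C@H:8](OC)[O:2]1`

The two reactions shown share their class: either one, taken from left to right as drawn, is a 1,3-dipolar cycloaddition of a nitrone to an alkene.

One thing separates the two drawings: the group on N7 is phenyl in the phenyl member and ethyl in the ethyl member. In each member the left-hand side holds two molecules. One is the nitrone, in which N7 carries that group, has a double bond to the methylene carbon C1 and a single bond to O2, and is drawn with a positive charge, while O2 is drawn with a negative one. The other, shared by both members, is the alkene, with C6 as its methylene end and C8 bearing the methoxy group. The right-hand side of each member holds one molecule, a five-membered ring running from O2 through N7, C1, C6 and C8 back to O2, drawn with no formal charges. The same two bonds are new in both members: C1-C6 forms and O2-C8 forms. No two atoms lose their connection, but C1-N7 drops to a single bond and C6-C8 drops to a single bond. On both sides of each reaction the changed group sits directly on N7, an atom whose bond to C1 changes, and next to C1 and O2, which each take up a new bond.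

Only the level changes; the reaction energies stay electronic and in the gas phase; a difference of 1.0 kcal/mol or less is too close to call; above that, the lower reaction energy is the more negative or less positive one; one definition serves both members: right-hand side less left-hand side, taken between the separate, relaxed molecules of the two sides; the same structures, those optimised at B3LYP-D3(BJ)/def2-SVP, are used at both levels.

The phenyl member has a reaction energy of -42.2 kcal/mol at M06-2X/def2-TZVP, the ethyl member one of -37.3 kcal/mol; the two differ by 4.9 kcal/mol, with the phenyl member the lower.

At ωB97M-V/def2-TZVP the phenyl member shows a reaction energy of -43.4 kcal/mol, the ethyl member one of -38.8 kcal/mol; the difference comes to 4.6 kcal/mol, and the lower value belongs to the phenyl member.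

The ethyl member's reaction energy less the phenyl member's equals the energy of an exchange on paper, in which the ethyl member's reaction runs forwards and the phenyl member's backwards.

The shifts from M06-2X/def2-TZVP to ωB97M-V/def2-TZVP are -1.2 kcal/mol (the phenyl member) and -1.5 kcal/mol (the ethyl member); the difference reads +4.9 kcal/mol at M06-2X/def2-TZVP and +4.6 kcal/mol at ωB97M-V/def2-TZVP and so changes by 0.3 kcal/mol.

Within the class (534 counted pairs from 643 reactions), signs aside, the median is 1.7 kcal/mol for a reaction energy's shift and 0.3 kcal/mol for a difference's change, and 0.6 kcal/mol bounds the change in eight pairs out of ten; a lower member can be named at M06-2X/def2-TZVP in 381 pairs: at ωB97M-V/def2-TZVP the same member is lower in 357, the other in none, and the call is too close in 24; the pairs counted for the class include this pair.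

If a further pair from the class is to be judged, take the difference as it stands at M06-2X/def2-TZVP and use that value at ωB97M-V/def2-TZVP: eight pairs out of ten stay within 0.6 kcal/mol; the ranking is kept in 357 of 381 ranked pairs; for a single reaction energy the median shift is 1.7 kcal/mol: at least twice a difference's 0.3 kcal/mol; agreement between the two settings is counted; the accuracy of either level is a separate matter.

This pair's own difference changes by 0.3 kcal/mol between the two settings, within the rule's 0.6 kcal/mol; the ranking is the same both times: the phenyl member lies lower at M06-2X/def2-TZVP and at ωB97M-V/def2-TZVP.

How often such an estimate holds was counted on some computed cases of the class; for further cases it may hold less often.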